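`[H]/[O+:1]=[C-:5]/[CH:7](C)[CH:4](N)N=C`

Two bonds have to be dealt with before any energy is worth quoting: C4-C5 forms and C4-C7 breaks. The starting structure is `[H]/[O+:1]=[C-:5]/[CH:7](C)[CH:4](N)N=C`, where C5 carries a formal negative charge and is drawn with a double bond to the protonated, positively charged O1. C7 stands between C5 and C4 and bears a methyl group; C4 bears the amino group and the imine nitrogen. In the product `C=N[CH:4](N)/[C:5]([OH:1])=[CH:7]\C` the carbon C4, with both its nitrogen groups, is attached to C5. So C4 moves from C7 to the neighbouring carbon. In the same step C5-O1 drops to a single bond, which leaves a plain hydroxyl group, and C5-C7 rises to a double bond. At the saddle point the reacting atoms form a ring of three atoms.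

What has to be known next? How high is the climb to that ring, and how does the answer depend on the level that is asked? A convention is needed at this point: unless something else is named, an energy here is an electronic energy at B3LYP-D3(BJ)/def2-SVP in the gas phase, and a barrier is counted from the minimum at the reactant end of the path. The saddle point and the minima on both sides were optimised at B3LYP-D3(BJ)/def2-SVP, and every other level is a single point on those geometries.

What does the geometry's own level say of the step? The calculation finds a 32.3 kcal/mol barrier in electronic energy above the minimum at the reactant end of the path at B3LYP-D3(BJ)/def2-SVP in the gas phase. Beyond the saddle point it arrives at a reaction energy of -45.4 kcal/mol in electronic energy between the minima at the two ends of the path at B3LYP-D3(BJ)/def2-SVP in the gas phase.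

What is the part of the dispersion term? With the term left out, the result is a 32.4 kcal/mol barrier in electronic energy above the minimum at the reactant end of the path at B3LYP/def2-SVP//B3LYP-D3(BJ)/def2-SVP in the gas phase. Put as a shift, at B3LYP-D3(BJ)/def2-SVP, in electronic energy, the D3(BJ) dispersion term moves the barrier, counted from the minimum at the reactant end of the path, by 0.2 kcal/mol, which counts as about the same.

What does the next level in the series make of the same step? The single points yield a 33.8 kcal/mol barrier in electronic energy above the minimum at the reactant end of the path at M06-2X/def2-TZVP//B3LYP-D3(BJ)/def2-SVP in the gas phase, along with a reaction energy of -41.3 kcal/mol in electronic energy between the minima at the two ends of the path at M06-2X/def2-TZVP//B3LYP-D3(BJ)/def2-SVP in the gas phase. Against the geometry's own level, in electronic energy in the gas phase, the change from B3LYP-D3(BJ)/def2-SVP to M06-2X/def2-TZVP//B3LYP-D3(BJ)/def2-SVP raises the barrier, counted from the minimum at the reactant end of the path, by 1.5 kcal/mol.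

One level remains to be asked. Here the step comes out with a 35.1 kcal/mol barrier in electronic energy above the minimum at the reactant end of the path at ωB97M-V/def2-TZVP//B3LYP-D3(BJ)/def2-SVP in the gas phase, and with a reaction energy of -39.2 kcal/mol in electronic energy between the minima at the two ends of the path at ωB97M-V/def2-TZVP//B3LYP-D3(BJ)/def2-SVP in the gas phase. As for the shift, in electronic energy in the gas phase, the change from B3LYP-D3(BJ)/def2-SVP to ωB97M-V/def2-TZVP//B3LYP-D3(BJ)/def2-SVP raises the barrier, counted from the minimum at the reactant end of the path, by 2.8 kcal/mol.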